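`[NH:5]=[CH2:4].CC(C)[CH:7]([NH2:1])[CH2:2]O`

Which bonds have to be made and broken in this step, and where do C2-C4, N5-H1, C7-C2 and N1-H1 stand? Read the reaction as drawn: `[NH:5]=[CH2:4].CC(C)[CH:7]([NH2:1])[CH2:2]O>>O[CH2:2][CH2:4][NH2:5].[H]/[N:1]=[CH:7]\C(C)C`.

The bonds that change in this step: a carbon-carbon bond forms, a hydrogen-nitrogen bond forms, a carbon-carbon bond breaks, a hydrogen-nitrogen bond breaks, a carbon-nitrogen single bond becomes a double bond and a carbon-nitrogen double bond becomes a single bond; the members of its class, steps that start from two molecules, drawn from a public data set and recomputed here, share this pattern. The class takes in which changing bonds share an atom and leaves out all else in a structure; in size the members go up to 10 non-hydrogen atoms.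

What are you looking at in the two molecules? One is an imine of one carbon: C4 carries two hydrogens and a double bond to N5, and N5 carries one hydrogen. The other is an amino alcohol. Its C7 carries one hydrogen, an isopropyl group, the amino nitrogen N1 and the carbon C2. N1 carries H1 and one further hydrogen, and C2 carries a hydroxyl group and two hydrogens. Which atoms does the step join? C2-C4 forms and C7-C2 breaks, so you find C2, with its hydroxyl group, on C4 in the product. And H1? N1-H1 breaks and N5-H1 forms. C7-N1 rises to a double bond, and C4-N5 drops to a single bond. At the saddle point the reacting atoms C2, C4, N5, H1, N1 and C7 form a ring of six atoms. What do you get? A two-carbon amino alcohol with C2 and C4 as its backbone, and a new imine in which C7 bears the isopropyl group and one hydrogen and N1 bears one hydrogen.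

In this class two molecules meet at the saddle point; level, geometries and harmonic frequencies: B3LYP-D3(BJ)/def2-SVP, gas phase; both barriers count from the separated molecules. The energy that vibrations keep at absolute zero, the zero-point energy, differs between starting point and saddle point: that difference is added to the electronic barrier. For this step the calculation gives 59.8 kcal/mol in electronic energy and 58.7 kcal/mol with zero-point energy: its correction is -1.1 kcal/mol. 91 of this class's steps give a median correction of -1.6 kcal/mol; their middle four fifths span -3.0 kcal/mol to -0.1 kcal/mol; the step told here lies inside that range. For a further step of the class: its electronic barrier less 1.6 kcal/mol, margin 1.5 kcal/mol: enough in at least four of five counted steps. The rule's answer for this step is 58.2 kcal/mol, the calculated barrier 58.7 kcal/mol; they part by 0.5 kcal/mol: inside the margin. This step's electronic barrier is better taken from ωB97M-V/def2-TZVP, which on the same geometries gives 72.1 kcal/mol.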